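Student: When a calculation offers several numbers for the barrier of one saddle point, which of them is the barrier?

Tutor: Start with the bonds in `COC(=O)C[C:4]([C-:2](C#N)[N+:5](C(C)C)=[CH2:6])=[O:3]>>COC(=O)C[C:4]1=[C:2](C#N)[N:5](C(C)C)[CH2:6][O:3]1`. C6-O3 is the bond to be made, and as drawn none is broken. C2-C4 rises to a double bond. N5-C6 drops to a single bond. C4-O3 drops to a single bond. The drawn reactant has a positive charge on N5 and a negative charge on C2, and the drawn product has neither. The cyano group stands on C2 and the isopropyl group on N5, and both are carried through unchanged, as is the ester chain on C4. The product holds a five-membered ring.

As drawn, from left to right, this step is a ring closure of an acyl azomethine ylide to a 4-oxazoline.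

Now to your question, which is really three. How high is the saddle point between these two structures? Does that height change from one kind of energy to the next? And from which point does the count begin?

Let us begin with the plainest convention. What follows is electronic energy at ωB97M-V/def2-TZVP on geometries from B3LYP-D3(BJ)/def2-SVP in the gas phase, with each barrier counted from the reactant at its lowest located minimum, wherever nothing else is named. On that count, the step carries a barrier that comes to 6.5 kcal/mol above the reactant at its lowest located minimum, in electronic energy at ωB97M-V/def2-TZVP//B3LYP-D3(BJ)/def2-SVP in the gas phase.

Now walk through the kinds of energy, one at a time. The zero-point energy is the next term, and with it the step carries a barrier that comes to 6.6 kcal/mol above the reactant at its lowest located minimum, in electronic energy with zero-point energy at ωB97M-V/def2-TZVP//B3LYP-D3(BJ)/def2-SVP in the gas phase. Turning to enthalpy, the same saddle point has a barrier that comes to 6.0 kcal/mol above the reactant at its lowest located minimum, in enthalpy at ωB97M-V/def2-TZVP//B3LYP-D3(BJ)/def2-SVP in the gas phase. Free energy comes next, and here the step has a barrier that comes to 8.3 kcal/mol above the reactant at its lowest located minimum, in free energy (harmonic, 1 atm) at ωB97M-V/def2-TZVP//B3LYP-D3(BJ)/def2-SVP in the gas phase. With the low modes treated another way, the step has a barrier that comes to 7.6 kcal/mol above the reactant at its lowest located minimum, in free energy (low modes after Grimme, 1 atm) at ωB97M-V/def2-TZVP//B3LYP-D3(BJ)/def2-SVP in the gas phase.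

One more choice remains. A standard state is the agreed reference at which every species is taken to stand when a free energy is quoted, a pressure for a gas and a concentration for dissolved species. On the molar standard state, the harmonic treatment gives a barrier that comes to 8.3 kcal/mol above the reactant at its lowest located minimum, in free energy (harmonic, 1 M) at ωB97M-V/def2-TZVP//B3LYP-D3(BJ)/def2-SVP in the gas phase. The treatment after Grimme, on that same standard state, gives a barrier that comes to 7.6 kcal/mol above the reactant at its lowest located minimum, in free energy (low modes after Grimme, 1 M) at ωB97M-V/def2-TZVP//B3LYP-D3(BJ)/def2-SVP in the gas phase.

That leaves the starting point. The path itself begins at its own minimum at the reactant end, and this point serves as a second zero. Counted from there, the step has a barrier that comes to 5.3 kcal/mol above the minimum at the reactant end of the path, in electronic energy at ωB97M-V/def2-TZVP//B3LYP-D3(BJ)/def2-SVP in the gas phase.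

Finally, where does the step lead?

The step has a -9.0 kcal/mol reaction energy between the minima at the two ends of the path, in electronic energy at ωB97M-V/def2-TZVP//B3LYP-D3(BJ)/def2-SVP in the gas phase. The step shows a -3.4 kcal/mol reaction energy between the minima at the two ends of the path, in electronic energy at B3LYP-D3(BJ)/def2-SVP in the gas phase.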